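As drawn in `CC[C:3]#[N+:5][N-:6]C.C1COC([C:7]#[N:2])O1>>CC[c:3]1[n:5][n:6](C)[c:7](C2OCCO2)[n:2]1`, an ethyl group sits on C3 and a methyl group on N6, the two ends of the three-atom chain C3, N5, N6. This chain makes the first molecule a nitrile imine: C3 is joined to N5 by a triple bond, N5 carries a formal positive charge, N6 carries a formal negative charge, and N5 bears no substituent. The second molecule is a nitrile. Its cyano group, with C7 triple-bonded to N2, stands through C7 on a saturated ring carbon that bears one hydrogen and two oxygen atoms. The ring holding that carbon is a five-membered dioxolane. The two ends of the chain add across the cyano group: C3-N2 forms between the carbon bearing the ethyl group and the cyano nitrogen, and N6-C7 forms between the nitrogen bearing the methyl group and the cyano carbon. No bond breaks as drawn; C3-N5 and N2-C7, each triple in the reactants, become bonds of the new ring. The product is uncharged, with a new five-membered ring of three nitrogens and two carbons.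

A card (a summary in numbers, counted over reactions of one class) of this reaction's class rests on 55 reactions that we have computed ourselves; each is, as drawn, a 1,3-dipolar cycloaddition of a nitrile imine to a nitrile; these reactions all pair a nitrile imine with a nitrile whose cyano group stands on a saturated carbon or an aromatic ring, a cyanoformate ester, a carbamoyl cyanide, a sulfonyl cyanide, or an N,N-disubstituted cyanamide. All energies here are electronic, at ωB97M-V/def2-TZVP//B3LYP-D3(BJ)/def2-SVP in the gas phase, and a barrier is measured from the separated molecules. The card's barriers have a median of 5.7 kcal/mol; eight of ten lie between 2.1 kcal/mol and 8.5 kcal/mol. Tried on its own members, each left out in turn, the median of the others misses the calculated barrier by 2.3 kcal/mol on the mean; 47% of these estimates lie within two kcal/mol. Left out in its turn, this reaction is given 5.8 kcal/mol. For this reaction the calculation gives a barrier of 2.6 kcal/mol. The range of eight in ten of the card's barriers has this one inside it. The estimate came out 3.2 kcal/mol too high, a miss larger than the card's mean error of 2.3 kcal/mol. At the saddle point, the card has C3-N2 between 1.96 Å and 2.38 Å in eight of ten reactions and estimates 2.11 Å; calculated: 2.27 Å; the card has N6-C7 between 2.14 Å and 2.70 Å in eight of ten reactions and estimates 2.34 Å; calculated: 2.19 Å. The estimate has the two forming bonds the wrong way round: it makes N6-C7 the longer, the calculation C3-N2.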